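Drawn with its reacting atoms labelled, the step is `C[Si:7](C)(C)[C:4](c1ccc(C#N)cc1)=[O:3]>>C[Si:7](C)(C)[O:3][C:4]c1ccc(C#N)cc1`. Three methyl groups sit on the silicon atom Si7, a benzene ring with a cyano group para to the carbonyl carbon sits on C4, and O3 is doubly bonded to C4. As drawn, from left to right, this step is a 1,2-shift of silicon from carbon to oxygen in an acylsilane.

The reactant is one neutral molecule, and the drawing shows no formal charge on either side. C4 has three neighbours in the reactant: Si7, O3 and a carbon of the benzene ring. Si7 has four carbon neighbours, the three methyl carbons and C4. O3 is bonded to C4 alone. The three reacting atoms therefore form a chain with C4 at its centre: Si7 and O3 are each bonded to C4, and they are not bonded to each other.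

The Si7-C4 bond breaks. The new Si7-O3 bond forms. The C4-O3 bond drops to a single bond. The three methyl groups remain on Si7 on both sides of the arrow, and the benzene ring remains on C4 with its cyano group in the para position, all drawn unchanged.

What is new in the product is the silicon-oxygen link. Si7 now bears O3 in place of C4, giving four neighbours again, and O3 now bears both Si7 and C4. C4 bears two single bonds, one to O3 and one to the benzene ring, and it carries no hydrogen: as drawn, it is a carbene carbon.

Counted from the reactant at its lowest located minimum; in this class one molecule passes through the saddle point; all at B3LYP-D3(BJ)/def2-SVP in the gas phase, the geometries and harmonic frequencies too. Added here is the change in zero-point energy, the energy that a molecule's vibrations keep even at absolute zero. The barrier goes from 36.0 kcal/mol in electronic energy to 34.9 kcal/mol with zero-point energy: by -1.1 kcal/mol. In the 81 reactions counted for this class the median correction is -0.7 kcal/mol, four in five from -1.1 kcal/mol to -0.4 kcal/mol. A margin of 0.4 kcal/mol around the electronic barrier less 0.7 kcal/mol took in at least four in five of these reactions: keep it for a further reaction. 36.0 kcal/mol less 0.7 kcal/mol leaves 35.3 kcal/mol; computed: 34.9 kcal/mol; the gap, 0.4 kcal/mol, lies inside the margin.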